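The reaction is `C[CH2:6][C:5](C)(O)[OH:8].C[N:4]=[O:1]>>C[C:5](O)=[O:8].C[N:4]([OH:1])[CH2:6]C`. In the first reactant, `C[CH2:6][C:5](C)(O)[OH:8]`, the carbon C5 carries four groups: a methyl group, a hydroxyl group that keeps its place on both sides, the hydroxyl oxygen O8 with its hydrogen H8, and the methylene carbon C6 of an ethyl group. The second reactant, `C[N:4]=[O:1]`, has a methyl group on N4, which is drawn with a double bond to O1. In the products, `C[C:5](=[O:8])O` and `C[CH2:6][N:4](C)[OH:1]`, the ethyl group sits on nitrogen and the hydrogen on the nitroso oxygen. C6-N4 forms and O1-H8 forms, while C6-C5 breaks and H8-O8 breaks. As drawn, C5-O8 rises to a double bond and N4-O1 drops to a single bond. The reacting atoms form a ring of six atoms at the transition state.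

From the structures alone, the forecaster reasoned that handing a saturated carbon from carbon to nitrogen inside a small ring should be costly. It reasoned that an alkyl carbon has no low orbital with which to bridge two partners, so that the barrier should be high. The forecaster thought that the second hydroxyl group on C5 would ease the cost a little. Hydrogen transfer between two oxygens was expected to be easy. The forecaster argued that O8 would have to give up its hydrogen to push electrons toward the breaking carbon-carbon bond, and that a hydrogen on O1 would make N4 a better acceptor of the ethyl group. It therefore expected H8 to sit largely on O1 at the saddle point, with the new carbon-nitrogen contact still long and the oxygen-hydrogen bond further along.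

The RGD1 data set gives the saddle point and the energies: electronic energies at B3LYP-D3/TZVP in the gas phase, each side as the set optimised it, each molecule on its own. Ours, on the set's geometries, are the bond orders (Wiberg, IAO basis) and the IAO charges, at B3LYP-D3(BJ)/def2-SVP. The set assigned the saddle point to this reaction with a trained classifier, and it reports no path followed from it at a DFT level.

The geometry of the six-membered arrangement comes out as 2.27 Å for C6-N4 and 1.29 Å for O1-H8 and 2.29 Å for C6-C5 and 1.10 Å for H8-O8 at the transition state. For the carbon-nitrogen contact, the forecast of 2.15 Å for C6-N4 was 0.12 Å too short, which counts as a hit. The forecast of 1.05 Å for O1-H8 was 0.24 Å too short.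

How far has each bond come? On the two forming bonds: C6-N4 has made 37% of its change in bond order, and O1-H8 has made 39% of its change in bond order. The blind forecast that O1-H8 would be further along than C6-N4 at the transition state does not hold: at the transition state, O1-H8 and C6-N4 are about equally far along. On the two breaking bonds: C6-C5 has made 59% of its change in bond order at the transition state, and H8-O8 has made 38% of its change in bond order. Among the bonds at C6, C6-C5 is further along than C6-N4 at the transition state. The two bonds that only change their order appear as C5-O8 with a bond order of 1.26 at the transition state and N4-O1 with a bond order of 1.44. Over the whole ring, the four forming and breaking bonds have made 43% of their change in bond order on average, and this is a central transition state.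

How high is the saddle point? The data set has a barrier of 55.3 kcal/mol above the separate reactants. Regarding that height, the blind forecast of 52.0 kcal/mol for the barrier was 3.3 kcal/mol too low. The comparison of the two sides yields a reaction energy of -23.4 kcal/mol. The way back faces a 78.6 kcal/mol reverse barrier above the separate products. A second calculation, at the more reliable ωB97M-V/def2-TZVP//B3LYP-D3(BJ)/def2-SVP and with each molecule at its lowest located minimum, gives this step a forward barrier of 68.3 kcal/mol.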